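`CC(=O)c1ccc([C:9](=[O:1])[CH:7]=[C:10]=[O:4])cc1.C[C:3]#[CH:5]`

What has to be made and broken between O1, C3, C5 and C10? Read it off the reaction as drawn: `CC(=O)c1ccc([C:9](=[O:1])[CH:7]=[C:10]=[O:4])cc1.C[C:3]#[CH:5]>>CC(=O)c1ccc(-[c:9]2[o:1][c:3](C)[cH:5][c:10](=[O:4])[cH:7]2)cc1`. The step drawn here, read from left to right, is a [4+2] cycloaddition of an alpha-oxoketene with an alkyne to a 4H-pyran-4-one.

Take the two molecules in turn. The ketene partner is a benzene ring with two groups para to each other. One is an acetyl group, and none of its bonds changes in this step. The other is the chain that reacts: C9 sits on the ring and carries O1 as a ketone oxygen, C7 bears one hydrogen, and C10 ends the chain as the ketene carbon, doubly bonded to both C7 and O4. Which four atoms does the alkyne meet? O1, C9, C7 and C10, in that row. The other partner is propyne: C3 bears the methyl group, C5 bears the hydrogen, and C3-C5 is the triple bond.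

Which ends pair up? Two bonds form: O1-C3 joins the ketone oxygen to the methyl-bearing carbon of the alkyne, and C10-C5 joins the ketene carbon to the alkyne's hydrogen-bearing carbon. What happens to the bonds in between? O1-C9 drops to a single bond, C9-C7 rises to a double bond, C7-C10 drops to a single bond, and C3-C5 drops to a double bond. You will see C10-O4 drawn as a double bond on both sides of the arrow. As drawn, no bond is cut completely.

What is new in the product? A six-membered ring of O1, C9, C7, C10, C5 and C3, with the acetylphenyl group on C9, the methyl group on C3 and O4 as the carbonyl oxygen on C10, while C5 and C7 each bear one hydrogen.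

Geometries from B3LYP-D3(BJ)/def2-SVP; on them electronic energies in the gas phase, barriers from the separated molecules. At B3LYP/def2-SVP this step's barrier is 17.4 kcal/mol, at B3LYP-D3(BJ)/def2-SVP 12.0 kcal/mol: a move by -5.4 kcal/mol. Its class, 127 steps computed alike, has a median of -6.0 kcal/mol for that change, with eight of ten from -6.9 kcal/mol to -5.2 kcal/mol: this step lies inside that span. In eight of ten or more of these steps the class's median, added to the barrier at B3LYP/def2-SVP, gave the barrier at B3LYP-D3(BJ)/def2-SVP to within 0.9 kcal/mol: on a next step of the class computed alike allow for that much. On this step itself 17.4 kcal/mol with the median added gives 11.4 kcal/mol, 0.6 kcal/mol from the 12.0 kcal/mol at B3LYP-D3(BJ)/def2-SVP: within that allowance; without the median added the miss is 5.4 kcal/mol; this step is one of the 127 steps counted. B3LYP-D3(BJ)/def2-SVP puts this step's barrier too low: on the same geometries ωB97M-V/def2-TZVP gives 19.6 kcal/mol.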